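`OC[C:1](/[CH:4]=[CH:5]\[CH:9]=[CH2:6])=[CH2:3]>>OC[C:1]1=[CH:4][CH:5]=[CH:9][CH2:6][CH2:3]1`

`Fc1cc(F)cc([C:1](/[CH:4]=[CH:5]\[CH:9]=[CH2:6])=[CH2:3])c1>>Fc1cc(F)cc([C:1]2=[CH:4][CH:5]=[CH:9][CH2:6][CH2:3]2)c1`

Taken from left to right as drawn, the one reaction is a 6 pi electrocyclic ring closure and so is the other.

One swap separates the two reactions: the group on C1 is hydroxymethyl in the hydroxymethyl member and 3,5-difluorophenyl in the 3,5-difluorophenyl member. The left-hand side of each is an open-chain triene. Its chain runs C3, C1, C4, C5, C9, C6, with double bonds C1-C3, C5-C4 and C6-C9. The right-hand side of each is a six-membered ring with two double bonds in it. New on that side is the single bond C6-C3, which joins the two chain ends, so the ring closes. C4-C1 rises to a double bond, and so does C9-C5. C1-C3 drops to a single bond, as do C5-C4 and C6-C9. On the left-hand side the group is bonded to C1, an atom whose bonds change. On the right-hand side it is on C1 as well, now a ring atom at one end of the C4-C1 double bond and next to C3, one end of the new bond. In the hydroxymethyl member the atom bonded to C1 is a methylene carbon bearing the hydroxyl; in the 3,5-difluorophenyl member it is a carbon of the phenyl ring, with both fluorines further off.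

Lower means further towards the negative; at 1.0 kcal/mol or less apart, two reaction energies are too close to call; right-hand side less left-hand side, taken between the reactant and the product, each at its lowest located minimum: that is either member's reaction energy; the four numbers rest on the structures optimised in the gas phase; the reaction energies compared are electronic ones, from the single level B3LYP-D3(BJ)/def2-SVP.

In the gas phase the reaction energy of the hydroxymethyl member is -20.1 kcal/mol and that of the 3,5-difluorophenyl member -21.9 kcal/mol: the 3,5-difluorophenyl member is lower in reaction energy by 1.8 kcal/mol.

For the reaction energy in a conductor-like polarizable continuum model of acetonitrile the calculation returns -19.8 kcal/mol for the hydroxymethyl member and -21.8 kcal/mol for the 3,5-difluorophenyl member; the 3,5-difluorophenyl member's reaction energy is the lower of the two, by 2.0 kcal/mol.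

The difference, the 3,5-difluorophenyl member's reaction energy less the hydroxymethyl member's, is itself a reaction energy: that of a formal exchange, the 3,5-difluorophenyl member's reaction run forwards and the hydroxymethyl member's run backwards.

The hydroxymethyl member's reaction energy shifts by +0.3 kcal/mol between the gas phase and the conductor-like model of acetonitrile; the 3,5-difluorophenyl member's shifts by +0.1 kcal/mol; the difference reads -1.8 kcal/mol in the gas phase and -2.0 kcal/mol in the conductor-like model of acetonitrile and so changes by 0.2 kcal/mol.

For 108 pairs from 88 reactions of the class, by size, reaction energies shift by 0.4 kcal/mol in the median and differences change by 0.2 kcal/mol; eight in ten differences change by no more than 0.6 kcal/mol; a lower member is named in the gas phase in 81 pairs; in the conductor-like model of acetonitrile that member stays lower in 73, gives way in none, and the call is too close in 8; this pair is part of that count.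

If the pair is a new one of this class, the difference in the gas phase serves as the estimate in the conductor-like model of acetonitrile, to within 0.6 kcal/mol eight times out of ten; the lower member stays the lower in 73 of 81 pairs that can be ranked; for a single reaction energy the median shift is 0.4 kcal/mol, two times the difference's 0.2 kcal/mol or more; agreement between the two settings is counted; the accuracy of the continuum model is a separate matter.

For this pair the rule is off by 0.2 kcal/mol, a miss within the 0.6 kcal/mol that covers eight pairs in ten; in the gas phase as in the conductor-like model of acetonitrile, the lower reaction energy belongs to the 3,5-difluorophenyl member.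

How often such an estimate holds was counted on some computed cases of the class; for further cases it may hold less often.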